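What can be read off the drawings before anything is computed? The diene `[CH2:5]=[CH:8][C:2](=[CH2:1])C(F)(F)F` carries a trifluoromethyl group on C2, and the diene `[CH2:5]=[CH:8][C:2](=[CH2:1])S(C)(=O)=O` carries a methylsulfonyl group on the same atom. Everything else is shared, down to the partner `[CH2:6]=[CH:7]C=O`, whose aldehyde group sits on C7. Two bonds form, C5-C6 and C1-C7, and they close the ring. C2 lies next to C1, and C1 stands at one end of the new bond C1-C7. The varied group and the aldehyde group end up on ring carbons separated by C1. Both members are taken along the endo approach, with the aldehyde's carbonyl group s-cis to the reacting double bond beside it and the reacting atoms in a ring of six.

What does the swap do to the barrier? A forecaster with only the structures in hand argued from the nature of the two groups. The forecaster reasoned that the barrier would depend mainly on how strongly the group on C2 drains the diene and on what contacts it makes with the approaching aldehyde. It thought the trifluoromethyl group would withdraw almost purely through the single bonds and offer nothing in return. The forecaster reasoned that the methylsulfonyl group would withdraw as well but would also conjugate with the diene and polarise C1. It expected the larger sulfonyl group to gain extra contact with the aldehyde fragment. The forecaster judged that repulsion between the sulfonyl and carbonyl oxygens would be a small penalty. The forecaster concluded that the methylsulfonyl member would have the lower barrier, and it guessed how wide the gap would be.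

Energies are given in electronic energy at ωB97M-V/def2-TZVP//B3LYP-D3(BJ)/def2-SVP in the gas phase, unless something else is named, and a barrier is counted from the separated molecules. Concerning the direction, the blind forecast that the methylsulfonyl member would have the lower barrier holds: the barrier in electronic energy above the separated molecules at ωB97M-V/def2-TZVP//B3LYP-D3(BJ)/def2-SVP in the gas phase for the trifluoromethyl member, 15.6 kcal/mol, is higher than that for the methylsulfonyl member, 13.8 kcal/mol. The blind forecast of 2.0 kcal/mol for the gap by which the methylsulfonyl member would lie below the other, both barriers taken in electronic energy above the separated molecules at ωB97M-V/def2-TZVP//B3LYP-D3(BJ)/def2-SVP in the gas phase, came out 0.2 kcal/mol too large, which counts as a hit. From one member to the other, the barrier in electronic energy above the separated molecules at ωB97M-V/def2-TZVP//B3LYP-D3(BJ)/def2-SVP in the gas phase of the trifluoromethyl member lies 1.8 kcal/mol above that of the methylsulfonyl member.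

What has to be known next is what happens at the atoms beside the change. The bond to ask about is C1-C7, with C5-C6 at the other end of the diene as its counterpart. In the optimised structures, C1-C7 at the transition state of the methylsulfonyl member, 2.53 Å, is longer than C5-C6, 2.11 Å. Beside it, C5-C6 at the transition state of the trifluoromethyl member, 2.11 Å, is shorter than C1-C7, 2.52 Å. Bond order is the next thing to ask about, and by bond order is meant the Wiberg bond order in the IAO basis, at B3LYP-D3(BJ)/def2-SVP. How far has each new bond come in its member? At the transition state of the methylsulfonyl member, C1-C7 is less advanced than C5-C6, and C5-C6 is further along than C1-C7 at the transition state of the trifluoromethyl member. Where on the path do the two saddle points stand? The transition state is early in both members. Do the members part anywhere in these measures? The two members are about the same in the C5-C6 distance, the C1-C7 distance, the mean share of their change in bond order that the two forming bonds have made and the synchronicity, all at the transition state.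

Where does the step end? The reaction energy in electronic energy between the separate, relaxed molecules of the two sides at ωB97M-V/def2-TZVP//B3LYP-D3(BJ)/def2-SVP in the gas phase for the methylsulfonyl member, -50.5 kcal/mol, is lower than that for the trifluoromethyl member, -48.9 kcal/mol. One check is left: how far does the difference in barrier hang on the method? The barrier in electronic energy above the separated molecules at B3LYP-D3(BJ)/def2-SVP in the gas phase for the trifluoromethyl member, 8.3 kcal/mol, is higher than that for the methylsulfonyl member, 6.3 kcal/mol.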